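`CC(C)(C)[C:1]1=[CH:2][C@H:3](C)[C:4](=O)[O:8][CH2:6]1`

Here on the board is a six-membered ring, and we start with what sits on it. C1 carries a tert-butyl group and is joined by the ring double bond to C2, which carries only a hydrogen. C3, the next atom round, carries a methyl group and a hydrogen. C4 is the carbonyl carbon of the ester group, bonded to C3 and to the ring oxygen O8. O8 is bonded to C6, a methylene carbon, and C6 is bonded to C1. Counting round, we have six ring atoms with the ester group built into the ring.

Now the whole step as we draw it: `CC(C)(C)[C:1]1=[CH:2][C@H:3](C)[C:4](=O)[O:8][CH2:6]1>>CC(C)(C)[C:1](/[CH:2]=[CH:3]\C)=[CH2:6].O=[C:4]=[O:8]`. On the right of the arrow stand a diene and carbon dioxide. Anyone at the board can follow the labels across the arrow from left to right. Two bonds break, C3-C4 and C6-O8. C3-C2 rises to a double bond and C1-C6 rises to a double bond, while C2-C1 drops to a single bond. O8-C4 rises to a double bond as well, and C4 and O8 end up in the carbon dioxide.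

The step drawn here, read from left to right, is a retro-hetero-Diels-Alder loss of carbon dioxide from a 3,6-dihydro-2-pyranone to a diene.

Let us think through what one would expect from the structures alone. The forecaster reasoned that six electrons would reorganize in one event, with one transition state and no intermediate. The forecaster expected the two breaking bonds to behave differently. Stretching C3-C4 should place allylic character on C3, and the methyl group and the growing conjugation should stabilize it. The forecaster reasoned that C6-O8 should be the stronger and more polar bond, and that breaking it should pay off only once C4 has been freed. So C3-C4 was expected to change ahead of C6-O8. The forecaster reasoned that the reaction should come out roughly thermoneutral or somewhat exothermic, and that this should place the transition state near the middle of the path. As for the barrier, the forecaster reasoned that losing carbon dioxide from a monocyclic lactone should be easier than splitting a plain cyclohexene, but that it should still demand heating and that the substituents should help a little.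

Now we leave the structures and turn to the calculation. What follows is electronic energy at B3LYP-D3(BJ)/def2-SVP in the gas phase wherever nothing else is named, with each barrier counted from the minimum at the reactant end of the path. By bond order is meant the Wiberg bond order in the IAO basis, by charge the IAO charge.

We walk the path from the reactant end, and all the way we keep our eyes on the two breaking bonds. The lengths tell us where the atoms stand, and the bond orders tell us how much of each bond remains. What do C3-C4 and C6-O8 look like partway up the climb? At 24% of the stretch of the path in which the bonds change the electronic energy at B3LYP-D3(BJ)/def2-SVP in the gas phase is 34.0 kcal/mol above the minimum at the reactant end of the path, with C3-C4 at 1.57 Å (bond order 0.88), C6-O8 at 1.89 Å (0.68).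

From there we go on to the top of the path. Where along the stretch does it lie? The transition state comes at 52% of the stretch of the path in which the bonds change. On its position, the blind forecast that the transition state would be central holds: judged by how far the bond changes have come, the transition state is central.

How high is it? The calculation gives a barrier in electronic energy above the minimum at the reactant end of the path at B3LYP-D3(BJ)/def2-SVP in the gas phase that comes to 45.8 kcal/mol. Next to it on the board we write a barrier in electronic energy above the minimum at the reactant end of the path at ωB97M-V/def2-TZVP//B3LYP-D3(BJ)/def2-SVP in the gas phase that comes to 52.3 kcal/mol. On the height, the blind forecast of 36.0 kcal/mol for the barrier in electronic energy above the minimum at the reactant end of the path at B3LYP-D3(BJ)/def2-SVP in the gas phase came out 9.8 kcal/mol too low.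

Do the two bonds change together, or one after the other? We mark each bond on the path separately. C3-C4 reaches half of its change at 60% of the stretch of the path in which the bonds change, and C6-O8 reaches half of its change at 40% of that stretch. The blind forecast that C3-C4 would change before C6-O8 along the path does not hold: along the path C3-C4 lags behind C6-O8.

How many stages does the path have? The forecast that the path would run in one stage holds: the path runs in one stage.

Now we move past the top and look once more at the same two bonds. At 95% of the stretch of the path in which the bonds change the electronic energy at B3LYP-D3(BJ)/def2-SVP in the gas phase is 23.9 kcal/mol above the minimum at the reactant end of the path, with C3-C4 at 2.33 Å (bond order 0.10), C6-O8 at 2.46 Å (0.03). At 95% of that stretch the path is not yet at its end: the energy there lies 24.4 kcal/mol above the minimum at the product end of the path. The whole step has a -0.5 kcal/mol reaction energy in electronic energy between the minima at the two ends of the path at B3LYP-D3(BJ)/def2-SVP in the gas phase.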